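Look first at what sits on the atoms that will react, because you can read all of it off the drawings. In the diene `CO[C:4]1=[CH:8][CH:6]=[CH:3]C1`, a methoxy group stands on C4, which is double-bonded to C8. C6 is double-bonded to C3, and a methylene closes the five-membered ring between C3 and C4. The two ends of the diene are therefore C4, bearing the methoxy group, and C3, bearing one hydrogen. In the alkene `[CH2:7]=[CH:5][N+](=O)[O-]`, the nitro group stands on C5, and C7 is the methylene end.

What can these two partners do? Each end of the diene can join either end of the alkene. On the two ortho paths, C4-C5 and C3-C7 form, as in `CO[C:4]1=[CH:8][CH:6]=[CH:3]C1.O=[N+]([O-])[CH:5]=[CH2:7]>>CO[C@@:4]12C[C@@H:3]([CH:6]=[CH:8]1)[CH2:7][C@H:5]2[N+](=O)[O-]`. On the two meta paths, C4-C7 and C3-C5 form, as in `CO[C:4]1=[CH:8][CH:6]=[CH:3]C1.O=[N+]([O-])[CH:5]=[CH2:7]>>CO[C@@:4]12C[C@@H:3]([CH:6]=[CH:8]1)[C@@H:5]([N+](=O)[O-])[CH2:7]2`. On all four, C8-C6 rises to a double bond, while C4-C8, C6-C3 and C5-C7 each drop to a single bond. Ortho puts the methoxy-bearing carbon and the nitro-bearing carbon next to each other in the bicyclic product, and meta sets C7 between them. Each pairing comes in two shapes, which gives you four paths from one start: endo ortho, exo ortho, endo meta and exo meta. In each of them, the reacting atoms form a ring of six atoms at the transition state.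

What should you look for in these structures? The forecaster reasoned that the methoxy group would push density through the diene and put the largest coefficient of its filled frontier orbital on C3. It reasoned that the nitro group would concentrate the empty frontier orbital of the alkene on C7. The forecaster expected that the best orbital match would pair C3 with C7 and C4 with C5, and that both ortho paths would lie below both meta paths. It expected that endo would lie below exo for each pairing, because the nitro group should gain a contact with the forming C8-C6 double bond that exo would lack. The forecaster judged that the regiochemical gap would exceed the endo-exo gap, so the exo ortho path should still sit below the endo meta path.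

Now to the heights, and to the convention behind them: barriers are counted from the separated molecules; unless something else is named they are given in electronic energy, in the gas phase, at ωB97M-V/def2-TZVP//B3LYP-D3(BJ)/def2-SVP. The blind forecast that the barriers would rise in the order the endo ortho path, the exo ortho path, the endo meta path and the exo meta path holds: in rising order of the barrier in electronic energy above the separated molecules at ωB97M-V/def2-TZVP//B3LYP-D3(BJ)/def2-SVP in the gas phase: the endo ortho path, 6.1 kcal/mol; the exo ortho path, 9.1 kcal/mol; the endo meta path, 10.8 kcal/mol; the exo meta path, 12.9 kcal/mol.

Set the two ortho paths side by side: the endo ortho path is favoured over the exo ortho path, of the paths computed. In numbers, the barrier in electronic energy above the separated molecules at ωB97M-V/def2-TZVP//B3LYP-D3(BJ)/def2-SVP in the gas phase of the endo ortho path lies 3.0 kcal/mol below that of the exo ortho path.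

What do the products come to? The endo ortho path comes to a reaction energy of -30.0 kcal/mol in electronic energy between the separate, relaxed molecules of the two sides at ωB97M-V/def2-TZVP//B3LYP-D3(BJ)/def2-SVP in the gas phase on the endo ortho path. The exo ortho path has a reaction energy of -30.6 kcal/mol in electronic energy between the separate, relaxed molecules of the two sides at ωB97M-V/def2-TZVP//B3LYP-D3(BJ)/def2-SVP in the gas phase on the exo ortho path. The endo meta path comes to a reaction energy of -31.2 kcal/mol in electronic energy between the separate, relaxed molecules of the two sides at ωB97M-V/def2-TZVP//B3LYP-D3(BJ)/def2-SVP in the gas phase on the endo meta path. The exo meta path has a reaction energy of -31.2 kcal/mol in electronic energy between the separate, relaxed molecules of the two sides at ωB97M-V/def2-TZVP//B3LYP-D3(BJ)/def2-SVP in the gas phase on the exo meta path.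

Next come the saddle points, and with them one convention: the charges are IAO charges and the bond orders are of Wiberg's kind, in the IAO basis, at B3LYP-D3(BJ)/def2-SVP. Where on the path do they stand? The transition state is early in all four paths. For the ortho pair, on average the two forming bonds stand at 30% of their change in bond order at the transition state of the endo ortho path, and on average the two forming bonds stand at 30% of their change in bond order at the transition state of the exo ortho path. Which of the two new bonds has moved on? C3-C7 is further along than C4-C5 at the transition state of the endo ortho path, and at the transition state of the exo ortho path, C4-C5 is less advanced than C3-C7. Turn to the meta pair: on average the two forming bonds stand at 38% of their change in bond order at the transition state of the endo meta path, and on average the two forming bonds stand at 38% of their change in bond order at the transition state of the exo meta path. How even is the bond making across all four? In rising order of the synchronicity at the transition state: the exo ortho path, 0.41, and the endo ortho path, 0.42, about the same; the exo meta path, 0.90, and the endo meta path, 0.91, about the same.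

Now look at the carbons of the new bonds. On the endo ortho path, the diene ends show a charge of 0.25 e on C4 at the transition state of the endo ortho path and a charge of -0.13 e on C3. The alkene carbons show a charge of -0.18 e on C5 and a charge of -0.24 e on C7. On the endo meta path, the diene ends show a charge of 0.23 e on C4 at the transition state of the endo meta path and a charge of -0.12 e on C3. The alkene carbons show a charge of -0.30 e on C7 and a charge of -0.12 e on C5. The exo ortho path has a charge of 0.27 e on C4 at the transition state of the exo ortho path. The exo meta path has a charge of 0.23 e on C4 at the transition state of the exo meta path.

Does the share of bond-order change made by the forming bonds go along with the barrier here?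

Among the four paths, in every pair that differs in both, the lower barrier in electronic energy above the separated molecules at ωB97M-V/def2-TZVP//B3LYP-D3(BJ)/def2-SVP in the gas phase goes with the smaller mean share of their change in bond order that the two forming bonds have made at the transition state; in two further pairs the barrier differs though that share does not.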